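I begin where the forecaster began. The forecaster thought of a fragmentation in which the amine nitrogen gives up its hydrogen. I write the reaction down to keep the labels straight: `[H]/N=C\[C:8](=[CH2:4])[CH2:7][CH:5](C)[NH2:2]>>[H]/[N:2]=[CH:5]\C.[H]/N=C\[C:8]([CH3:4])=[CH2:7]`.

What can I read off the drawing? H2 sits on N2. C4 is the methylene end of the double bond to C8. C7 is the methylene group between C8 and C5. C5 carries N2 and a methyl group. N2-H2 breaks. C4-H2 forms. C5-C7 breaks. Two molecules come out, `[H]/N=C\C` and `[H]/N=C\C(=C)C`. The six reacting atoms close a ring at the transition state.

Now the forecaster's reasoning, step by step. The forecaster argued that moving a hydrogen between heavy atoms while a carbon-carbon single bond is cleaved should cost a great deal of energy. It reasoned that the nitrogen would give up the hydrogen more readily than a carbon would, and that the lone pair on nitrogen would support the new double bond to C5. It thought that the methyl group on C5 and the imine group on C8 would help a little. The barrier was expected to lie below that of an all-carbon analogue. For the geometry, the forecaster pictured the hydrogen roughly midway between nitrogen and carbon. It expected the breaking carbon-carbon bond to be elongated in the way of a fragmentation where cleavage and hydrogen transfer advance side by side. The forecaster assumed that the step would be roughly thermoneutral, and that the bond changes would be balanced. The transition state should then sit near the middle of the path.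

I go to the geometry. I start with the hydrogen. It starts with N2-H2 at 1.02 Å at the reactant end of the path. The optimised saddle point has N2-H2 at 1.28 Å at the transition state and C4-H2 at 1.41 Å. On that carbon-hydrogen distance, the forecast of 1.45 Å for C4-H2 was 0.04 Å too long, which counts as a hit.

Next the carbon-carbon bond. The starting minimum has C5-C7 at 1.56 Å at the reactant end of the path. The saddle point shows C5-C7 at 2.32 Å at the transition state. The forecast of 2.10 Å for C5-C7 was 0.22 Å too short.

How far has each bond come? A convention comes in here: bond orders are Wiberg bond orders in the IAO basis and charges are IAO charges, at B3LYP-D3(BJ)/def2-SVP. Then I take the bonds one by one. C4-H2 has made 44% of its change in bond order at the transition state. N2-H2 has made 48% of its change in bond order. C5-C7 has made 67% of its change in bond order. Over all of them, the three forming and breaking bonds have made 53% of their change in bond order on average. I also note a synchronicity of 0.87 at the transition state. Where does that place the saddle point on the path? The blind forecast that the transition state would be central holds: the saddle point is central.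

Only the energy is left. I fix the convention: the level is ωB97M-V/def2-TZVP//B3LYP-D3(BJ)/def2-SVP in the gas phase and the energies are given in electronic energy, unless something else is named; a barrier is counted from the minimum at the reactant end of the path. The two ends of the path differ by a reaction energy in electronic energy between the minima at the two ends of the path at ωB97M-V/def2-TZVP//B3LYP-D3(BJ)/def2-SVP in the gas phase that comes to 15.7 kcal/mol. At this level, the step runs further uphill than the roughly thermoneutral one that the forecaster assumed. I check the climb with another functional and find a barrier of 51.8 kcal/mol in electronic energy above the minimum at the reactant end of the path at M06-2X/def2-TZVP//B3LYP-D3(BJ)/def2-SVP in the gas phase. The calculation gives a barrier of 52.8 kcal/mol in electronic energy above the minimum at the reactant end of the path at ωB97M-V/def2-TZVP//B3LYP-D3(BJ)/def2-SVP in the gas phase. For the height of this climb, the blind forecast of 42.0 kcal/mol for the barrier in electronic energy above the minimum at the reactant end of the path at ωB97M-V/def2-TZVP//B3LYP-D3(BJ)/def2-SVP in the gas phase was 10.8 kcal/mol too low.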